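The bonds to be made and broken, each between labelled atoms, stand in the reaction as drawn, `[CH2:3]=[O+:4][O-:9].O=C1CCC[CH:5]=[C:6]1Cl>>O=C1CCC[C@@H:5]2[CH2:3][O:4][O:9][C@:6]12Cl`. As drawn, from left to right, this step is a 1,3-dipolar cycloaddition of a carbonyl oxide to an alkene. The left side holds two molecules, the carbonyl oxide `[CH2:3]=[O+:4][O-:9]` and the chlorinated cyclohexenone `O=C1CCC[CH:5]=[C:6]1Cl`; the right side holds one, the bicyclic peroxide `O=C1CCC[C@@H:5]2[CH2:3][O:4][O:9][C@:6]12Cl`. In the carbonyl oxide, the methylene carbon C3 is doubly bonded to O4, the middle atom of the dipole, which carries a formal positive charge, and the terminal O9 carries a formal negative charge. In the cyclohexenone, a ring of six atoms, C5-C6 is the carbon-carbon double bond. Two bonds form: C3-C5 joins the methylene end of the dipole to one alkene carbon, and O9-C6 joins the terminal oxygen to the other. C3-O4 drops to a single bond, and C5-C6 drops to a single bond. Neither formal charge appears in the peroxide. The new ring has five atoms, C3, O4, O9, C6 and C5, and it shares C5-C6 with the ring of six atoms. At the reacting atoms, C6 carries the chlorine and the carbonyl carbon, C5 carries one hydrogen and C3 carries two. C5 and C6 are drawn as stereocentres of defined configuration. The level is B3LYP-D3(BJ)/def2-SVP in the gas phase, for geometries and harmonic frequencies too; both reaction energies are differences between the separate, relaxed molecules of the two sides, product side less reactant side; the class is one in which two molecules become one. This step has an electronic reaction energy of -64.0 kcal/mol; with zero-point energy it stands at -59.4 kcal/mol: a correction of +4.6 kcal/mol. Every vibration keeps some energy even at absolute zero, its zero-point energy; two molecules end as one, so free motion has turned into further vibrations, and the product side holds more zero-point energy. Whatever the class, over 22,029 computed steps in which two molecules become one, the largest with 28 non-hydrogen atoms, the corrections centre on a median of +4.5 kcal/mol, with four in five between +3.4 kcal/mol and +5.6 kcal/mol; a step of an unknown class can go by this: add 4.5 kcal/mol to its electronic reaction energy, give or take 1.1 kcal/mol. That margin comes from the classes counted, most of them cycloadditions, and holds less often outside them. In this class by itself 241 steps are counted: a median correction of +5.1 kcal/mol, with four in five from +4.5 kcal/mol to +5.5 kcal/mol; this step lies inside that range. To estimate the reaction energy with zero-point energy of a further step of this class, add 5.1 kcal/mol to its electronic reaction energy and allow 0.6 kcal/mol (how far that range reaches from its median); neither margin says how accurate a reaction energy is at this level: each measures the spread of the correction. This step by the coarser rule: -59.5 kcal/mol, against -59.4 kcal/mol from the calculation, a gap of 0.1 kcal/mol, inside that rule's margin of 1.1 kcal/mol. By the class's median, -64.0 kcal/mol plus 5.1 kcal/mol, the estimate for this step is -58.9 kcal/mol: a gap of 0.5 kcal/mol to the computed -59.4 kcal/mol, inside the class's margin of 0.6 kcal/mol; here the coarser rule comes nearer.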